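I start from the drawing: `CO[NH2+:2]C(=C(C)C)[O-:4].[OH2:1]>>CO[NH:2]C(=C(C)C)[OH:4].[OH2:1]`. N2 carries a methoxy group and two hydrogens, one of them H2, and it bears the positive charge. The carbon next to N2 carries O4, which bears the negative charge. That same carbon is double-bonded to a carbon with two methyl groups. The water molecule holds O1 and H1. As drawn, from left to right, this step is a proton transfer step of an addition of a nitrogen nucleophile to a heterocumulene (the proton moves in the zwitterion over one relay molecule). Partner A is `CO[NH2+:2]C([O-:4])=C(C)C`, which bears N2, O4 and H2, and partner B is `[OH2:1]`, which bears O1 and H1.

Now I list the bonds. Two form: H2-O1 and O4-H1. Two break: H2-N2 and O1-H1. So H2 goes from N2 to O1, and H1 goes from O1 to O4. O1 is the atom that does the relaying. That list is settled, and the open questions are clear. How long are the four bonds at the transition state? How far has each one come? Which partner gives up charge? How high is the climb?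

I take the lengths next, beginning with the two bonds that break. The reactant side of the path has an H2-N2 distance of 1.05 Å at the reactant end of the path and an O1-H1 distance of 1.00 Å. The optimised saddle structure has H2-O1 at 1.45 Å and O4-H1 at 1.15 Å and H2-N2 at 1.14 Å and O1-H1 at 1.29 Å at the transition state. Where do the two new bonds end up? The calculation has an H2-O1 distance of 0.98 Å at the product end of the path and an O4-H1 distance of 0.98 Å.

Lengths alone leave me without a common scale, so I turn to bond orders. Bond orders are Wiberg bond orders in the IAO basis and charges are IAO charges, at B3LYP-D3(BJ)/ma-def2-SVP (with p functions on hydrogen). The bond order of O4-H1 at the transition state, 0.49, is larger than that of H2-O1, 0.27. The bond order of O1-H1 at the transition state, 0.39, is smaller than that of H2-N2, 0.62. How far has each bond travelled? O4-H1 has made 55% of its change in bond order at the transition state, and O1-H1 has made 52% of its change in bond order. H2-O1 has made 26% of its change in bond order, and H2-N2 has made 24% of its change in bond order. What about the two bonds to H2? At the transition state, H2-O1 and H2-N2 are about equally far along. On average the four forming and breaking bonds stand at 39% of their change in bond order at the transition state, and this is an early transition state.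

How do the four changes pair up along the path? Along the path H2-O1 and H2-N2 change together, and along the path O4-H1 and O1-H1 change together. The path runs in one stage, with a synchronicity of 0.75 at the transition state.

Which partner gives up charge? Partner A has given up 0.16 e of charge at the transition state, and partner B has taken up 0.16 e of charge at the transition state. I check the frontier orbitals beside that. The gap from the HOMO of partner B to the LUMO of partner A at B3LYP-D3(BJ)/ma-def2-SVP (with p functions on hydrogen), 8.8 eV, is larger than the gap from the HOMO of partner A to the LUMO of partner B at B3LYP-D3(BJ)/ma-def2-SVP (with p functions on hydrogen), 6.2 eV.

Now I need energies. The level is ωB97M-V/def2-TZVP//B3LYP-D3(BJ)/ma-def2-SVP (with p functions on hydrogen) in a conductor-like polarizable continuum model of water, the energies are given in free energy (low modes after Grimme, 1 atm) and a barrier is counted from the complex of the two partners, unless something else is named; the geometries were optimised in that medium too. What does it cost to bend each partner into shape? The electronic distortion energy of partner B at B3LYP-D3(BJ)/ma-def2-SVP (with p functions on hydrogen) in a conductor-like polarizable continuum model of water, 32.5 kcal/mol, is larger than that of partner A, 7.8 kcal/mol. Next comes an electronic interaction energy of -42.3 kcal/mol between the two distorted partners at the transition state at B3LYP-D3(BJ)/ma-def2-SVP (with p functions on hydrogen) in a conductor-like polarizable continuum model of water.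

How high is the climb? The calculation gives a 4.1 kcal/mol barrier at ωB97M-V/def2-TZVP//B3LYP-D3(BJ)/ma-def2-SVP (with p functions on hydrogen) in a conductor-like polarizable continuum model of water, in free energy (low modes after Grimme, 1 atm), above the complex of the two partners. Where does the step end? For the whole step I find a -13.1 kcal/mol reaction energy at ωB97M-V/def2-TZVP//B3LYP-D3(BJ)/ma-def2-SVP (with p functions on hydrogen) in a conductor-like polarizable continuum model of water, in free energy (low modes after Grimme, 1 atm), between the minima at the two ends of the path.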